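In `[CH2:7]=[N+:2]=[N-:9]` the carbon C7 bears two hydrogens, and in `CC(=O)N(C)[C:1](C)=[CH2:5]` the alkene carbon C1 bears a methyl group and an amide nitrogen, while its double-bond partner C5 bears two hydrogens. These two molecules give `CC(=O)N(C)[C@@:1]1(C)[N:9]=[N:2][CH2:7][CH2:5]1`. As drawn, from left to right, this step is a 1,3-dipolar cycloaddition of a diazo compound to an alkene.

The left-hand molecule is diazomethane, an unbranched chain of three heavy atoms, C7, N2 and N9. Both links of this chain are drawn as double bonds. The middle atom N2 carries a formal positive charge, and the end atom N9 carries a formal negative charge. The right-hand molecule has two different alkene ends: C5 is a methylene end, and C1 carries both substituents. Beyond C1, the amide nitrogen bears a methyl group and an acetyl group. That nitrogen keeps its three neighbours, and the acetyl group keeps all its bonds. No bond to hydrogen forms or breaks, so C7 and C5 each keep their two hydrogens.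

Two bonds form, and each joins an end of the diazo chain to an end of the alkene. The carbon end C7 meets the methylene end C5, and C7-C5 is a new bond. The nitrogen end N9 meets the substituted end C1, and N9-C1 is a new bond. C5-C1 drops to a single bond, and C7-N2 drops to a single bond. N2-N9 is drawn as a double bond on both sides of the arrow, and the formal charges on N2 and N9 are absent from the product as drawn.

The product contains a new five-membered ring, with the nitrogen-nitrogen double bond as one of its links. C1 now has four different neighbours and is drawn as a stereocentre of one defined configuration.

B3LYP-D3(BJ)/def2-SVP for energies, geometries and harmonic frequencies alike, ideal gases at 298.15 K and 1 atm each; in this class two molecules meet at the saddle point, and barriers count from the separated molecules. The Gibbs free energy of activation is the electronic barrier plus the changes in zero-point energy and thermal enthalpy, plus the entropy term, which is minus the temperature times the change in entropy. This reaction's barrier: 14.0 kcal/mol in electronic energy, 28.7 kcal/mol in free energy; the correction is +14.7 kcal/mol. By itself the entropy term is +13.6 kcal/mol: two molecules that moved freely are one unit at the saddle point, and that motion is now vibration. 641 reactions counted for the class: a median correction of +14.4 kcal/mol, four in five between +13.4 kcal/mol and +15.5 kcal/mol; here it lies inside that range. A margin of 1.1 kcal/mol around the electronic barrier plus 14.4 kcal/mol took in at least four in five of these reactions: keep it for a further reaction. 14.0 kcal/mol plus 14.4 kcal/mol makes 28.4 kcal/mol; computed: 28.7 kcal/mol; the gap, 0.3 kcal/mol, lies inside the margin.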